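The bonds to be made and broken carry their atom labels in `C[Si](C)(C)[C:3]1=[CH:1][CH2:4][C:8](=O)[O:9][C@@H:6]1C>>C[Si](C)(C)/[C:3](=[CH:6]/C)[CH:1]=[CH2:4].O=[C:8]=[O:9]`. As drawn, from left to right, this step is a retro-hetero-Diels-Alder loss of carbon dioxide from a 3,6-dihydro-2-pyranone to a diene. C4-C8 and C6-O9 are the two bonds that break. C4-C1, C3-C6 and O9-C8 each rise to a double bond, and C1-C3 drops to a single bond. Each of these four already joins its two atoms in the reactant. The reactant `C[C@H:6]1[O:9][C:8](=O)[CH2:4][CH:1]=[C:3]1[Si](C)(C)C` is a six-membered ring ester of five carbon atoms and one oxygen atom, and around the ring the atoms run C3, C1, C4, C8, O9, C6. C8 is the carbonyl carbon, with its exocyclic oxygen on a double bond and single bonds to O9 and C4. C4 is a methylene group between C8 and C1. C1 bears one hydrogen and stands in the ring double bond to C3. C3 carries the trimethylsilyl group and no hydrogen. C6 carries one hydrogen and a methyl group, is bonded to C3 and O9, and is the ring's one stereocentre. The two breaks cut the ring into the carbon chain C4, C1, C3, C6 and the unit of C8 with its two oxygen atoms. In the open-chain diene `[CH2:4]=[CH:1]/[C:3](=[CH:6]\C)[Si](C)(C)C`, C4 is a methylene end and C6 is an alkene carbon bearing its hydrogen and methyl group, a stereocentre no longer. C8 departs with both oxygen atoms as `O=C=O`. No hydrogen changes its carbon in this step. Electronic energies in the gas phase, barriers from the reactant at its lowest located minimum; both levels on geometries from B3LYP-D3(BJ)/def2-SVP. At M06-2X/def2-TZVP this step's barrier is 49.8 kcal/mol, at ωB97M-V/def2-TZVP 49.0 kcal/mol: a move by -0.8 kcal/mol. That move has a median of -1.4 kcal/mol in its class (476 steps computed alike) and runs from -1.8 kcal/mol to -0.9 kcal/mol in eight of ten: this step lies over the upper end of that span. The barrier at M06-2X/def2-TZVP with the class's median added came within 0.5 kcal/mol of the barrier at ωB97M-V/def2-TZVP in eight of ten or more of these steps: allow for as much on a next step of the class. Tried on this step: 48.4 kcal/mol expected, 49.0 kcal/mol found at ωB97M-V/def2-TZVP: off by 0.6 kcal/mol, outside the allowance.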